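`C[N+:4](=[CH2:1])[CH-:2]/[CH:8]=[C:5](/C(F)(F)F)[CH3:10]`

Reading the drawing, H10-C1 is the bond to make and H10-C10 is the bond to break: `C[N+:4](=[CH2:1])[CH-:2]/[CH:8]=[C:5](/C(F)(F)F)[CH3:10]>>C[N:4]([CH3:1])/[CH:2]=[CH:8]\[C:5](C(F)(F)F)=[CH2:10]`. As drawn, from left to right, this step is a [1,6] shift of hydrogen from a methyl group, cis to the dipole on the far carbon of the vinyl group, to the methylene end of a vinyl azomethine ylide, giving an N-methyl-1-aminodiene.

The left side is `[CH2:1]=[N+:4](C)[CH-:2]/[CH:8]=[C:5](\[CH3:10])C(F)(F)F`, one molecule that carries two formal charges, plus on N4 and minus on C2. C1 is a methylene end, drawn double-bonded to N4. C10 is a methyl group on C5, and H10 is one of its three hydrogens. The trifluoromethyl group also stands on C5, the carbon that is drawn double-bonded to C8. Counting along the chain from C10 through C5, C8, C2 and N4 to C1 gives six atoms, with H10 leaving one end and arriving at the other.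

The right side is `[CH2:10]=[C:5](/[CH:8]=[CH:2]\[N:4](C)[CH3:1])C(F)(F)F`, one molecule with no formal charge. C1 now carries the former H10 and is a methyl group on a neutral amine nitrogen, N4. C10 is now a methylene end with two hydrogens. N4-C1 drops to a single bond. C8-C2 rises to a double bond, and N4 and C5 are drawn cis across it. C5-C8 drops to a single bond. C10-C5 rises to a double bond. The diene runs from C2 to C10, with the amine nitrogen on C2 and the trifluoromethyl group on C5.

Everything here is at B3LYP-D3(BJ)/def2-SVP in the gas phase, the geometries and harmonic frequencies too; both reaction energies are taken between the reactant and the product, each at its lowest located minimum, the reactant side's energy being taken off the product side's; the class is one in which one molecule becomes another. The electronic reaction energy of this step, -16.7 kcal/mol, becomes -16.0 kcal/mol with zero-point energy: the correction amounts to +0.7 kcal/mol. Every vibration keeps some energy even at absolute zero, its zero-point energy, and the correction is the change of that energy; no molecule is gained or lost here, so the correction reflects stiffer or softer vibrations, not more or fewer of them. Taking every class together, over 17,607 computed steps in which one molecule becomes another, none larger than 26 non-hydrogen atoms, the corrections have 0.0 kcal/mol as their median, and four in five of them lie from -0.9 kcal/mol to +1.9 kcal/mol; where no class is known, the rule by the count of molecules adds nothing to the electronic reaction energy; keep a margin of 1.9 kcal/mol. Narrowed to this class (127 counted steps) the median correction is +1.0 kcal/mol and four in five fall between +0.6 kcal/mol and +1.6 kcal/mol; this step's own correction lies inside that range. On a further step of the class the estimate of the reaction energy with zero-point energy is its electronic reaction energy plus 1.0 kcal/mol, with a margin of 0.6 kcal/mol (how far that range reaches from its median: at least four in five of the counted steps stay within that margin); the two margins come from how far the corrections scatter; the error of the level itself is in neither; 0.6 kcal/mol on a median correction of 1.0 kcal/mol: more than half: what the class adds for a further step is the direction of the correction more than a number. On this step the rule by the count of molecules adds nothing: -16.7 kcal/mol against -16.0 kcal/mol computed, 0.7 kcal/mol apart, inside the count's margin of 1.9 kcal/mol. By the class's median, -16.7 kcal/mol plus 1.0 kcal/mol, the estimate for this step is -15.7 kcal/mol: a gap of 0.3 kcal/mol to the computed -16.0 kcal/mol, inside the class's margin of 0.6 kcal/mol; of the two the class's rule lands nearer.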